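Start with what the forecaster could see, and what not. It had the two drawn structures, `N/C(=C/O)CC(=O)O` and `NC1(C(=O)O)CC1O`, and the list of bonds that change. It had no number from the calculation. Here is the step with its labels: `N/[C:3](=[CH:2]/O)[CH2:5][C:9](=O)O>>N[C:3]1([C:9](=O)O)[CH:2](O)[CH2:5]1`. What can you read off for yourself? C9 is the carboxyl carbon and it begins on the methylene carbon C5. C3 bears the amino group and C2 bears the hydroxyl group. The bond C3-C9 forms, the bond C2-C5 forms, and the bond C5-C9 breaks. The product holds a ring of three carbon atoms, namely C3, C2 and C5.

How did the forecaster get from there to a barrier? The forecaster reasoned that the amino and hydroxyl groups would stabilise the starting material and do nothing for the saddle point. It thought the carboxyl carbon would be a poor migrating group. The forecaster argued that the small ring and the lost conjugation would cost energy as well, so it expected a very high barrier. For the geometry, the forecaster pictured both moving fragments roughly midway between their old and new partners. The ring-closing contact should then lie a little beyond its midpoint, since the forecaster thought closure would trail the carboxyl shift. The forecaster assumed that C9 would bridge its two neighbours almost symmetrically, and that the bond being given up would be strongly stretched. With no bond clearly out in front, it expected a saddle point in the middle of the path.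

Now to the computed structure. The reacting atoms form a ring of four atoms at the saddle point, and the optimised geometry has a single imaginary frequency of 360i cm-1. Where does the ring closure stand? The saddle point shows a C2-C5 distance of 2.15 Å at the transition state. On that contact: the forecast of 2.05 Å for C2-C5 is 0.10 Å shorter than the calculated value and counts as a hit. And the bond that C9 must give up? You find a C5-C9 distance of 1.51 Å at the reactant end of the path, and then a C5-C9 distance of 1.54 Å at the transition state. The forecast of 2.00 Å for C5-C9 is 0.46 Å longer than the calculated value.

How far along are the bonds? You need a convention here: charges are IAO charges and bond orders are Wiberg bond orders in the IAO basis, at B3LYP-D3(BJ)/def2-SVP. By that count, C3-C9 has covered 75% of the way to its product bond order at the transition state, while C2-C5 has covered 39% of the way to its product bond order. For the third bond, C5-C9 has covered 11% of the way to its product bond order. The forecaster expected no bond to be clearly out in front, but by this count C3-C9 is well ahead of the other two. Across the set, on average the three forming and breaking bonds stand at 42% of their change in bond order. As for the place of the saddle point on the path, the blind forecast that the transition state would be central holds: this is a central transition state.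

That leaves the height. One more convention: unless something else is named, an energy here is an electronic energy at ωB97M-V/def2-TZVP on geometries from B3LYP-D3(BJ)/def2-SVP in the gas phase, and a barrier is counted from the minimum at the reactant end of the path. How high is the climb? The calculation gives a barrier of 70.0 kcal/mol in electronic energy above the minimum at the reactant end of the path at ωB97M-V/def2-TZVP//B3LYP-D3(BJ)/def2-SVP in the gas phase. Set against this number, the blind forecast of 62.0 kcal/mol for the barrier in electronic energy above the minimum at the reactant end of the path at ωB97M-V/def2-TZVP//B3LYP-D3(BJ)/def2-SVP in the gas phase lies 8.0 kcal/mol under the calculated value.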